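Question: for the rearrangement `[H]/[N:9]=[CH:8]/N[C:4](C)([NH2:6])[CH3:7]>>[H]/[N:6]=[C:4](\C)N[CH:8]([NH2:9])[CH3:7]`, what does a reading of the structures alone suggest for the barrier, for the two distances to the moving hydrogen and for the position of the transition state, and what does the calculation give?

The forecaster thought at once of two groups changing places in one cyclic arrangement of six atoms. To the forecaster the costly part was the methyl group. The forecaster reasoned that the methyl carbon would sit between its two partner carbons at long distances. It reasoned that the overlap there would be poor and that charge would have to be separated. The forecaster judged the hydrogen transfer between the two nitrogens to be easy by comparison. The forecaster concluded that the barrier should lie above what a simple hydrogen shift costs. The forecaster assumed that the two sides would differ hardly at all in energy, since both were thought to be amidines of like substitution. With no driving force to speak of, the forecaster expected a central transition state. The hydrogen should then stand equally distant from the two nitrogens, each distance stretched beyond a normal bond between nitrogen and hydrogen.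

Now the structures themselves. The reactant is `[H]/[N:9]=[CH:8]/N[C:4](C)([NH2:6])[CH3:7]` and the product is `[H]/[N:6]=[C:4](\C)N[CH:8]([NH2:9])[CH3:7]`. In the reactant C4 carries two methyl groups, the amino nitrogen N6 and the bridging nitrogen. C8 is doubly bonded to N9 and carries one hydrogen. Between reactant and product C7-C4 breaks and C8-C7 forms. Likewise N6-H6 breaks and N9-H6 forms. In the drawn structures C8-N9 drops to a single bond and C4-N6 rises to a double bond. The reacting atoms C7, C4, N6, H6, N9 and C8 form a ring of six atoms at the transition state.

How does the saddle point look? The calculation gives lengths of 2.26 Å for C7-C4 and 1.77 Å for N6-H6 and 2.56 Å for C8-C7 and 1.06 Å for N9-H6 at the transition state. A word on terms is needed here: by bond order is meant the Wiberg bond order in the IAO basis, by charge the IAO charge, at B3LYP-D3(BJ)/def2-SVP on the data set's geometries. For the hydrogen the calculation finds that N6-H6 has made 89% of its change in bond order at the transition state, and N9-H6 has made 86% of its change in bond order. On these two bonds: N6-H6 and N9-H6 are about equally far along at the transition state. For the methyl group the calculation finds that C7-C4 has made 62% of its change in bond order at the transition state, and C8-C7 has made 18% of its change in bond order. On the two carbon-carbon bonds: at the transition state, C7-C4 is further along than C8-C7. The methyl carbon carries -0.69 e on C7 at the transition state, and its two partner carbons carry 0.28 e on C4 and 0.20 e on C8. The two bonds between carbon and nitrogen in the ring show a C8-N9 bond order of 1.46 and a C4-N6 bond order of 1.58. Over the whole ring, the four forming and breaking bonds have made 64% of their change in bond order on average.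

How high is the barrier? On the convention: energies are given in electronic energy at B3LYP-D3/TZVP in the gas phase, unless something else is named, and a barrier is counted from the reactant as the data set optimised it on its own. The RGD1 data set reports no path followed from this saddle point at a DFT level; it assigned the saddle point to this reaction with a trained classifier; the energies, at B3LYP-D3/TZVP, are the set's own, and the bond orders and charges are ours, at B3LYP-D3(BJ)/def2-SVP on the set's geometries. The data set lists this step in the opposite direction: the side told here as the reactant is the one that it lists as the product, and the barrier told here is counted from the data set's own energies of the saddle point and of that side. The calculation gives a barrier in electronic energy at B3LYP-D3/TZVP in the gas phase (above the reactant as the data set optimised it on its own) that comes to 77.1 kcal/mol. Between the two sides it gives a reaction energy in electronic energy at B3LYP-D3/TZVP in the gas phase (between the molecules of the two sides, each as the data set optimised it on its own) that comes to -7.3 kcal/mol. For the back reaction it gives an 84.4 kcal/mol reverse barrier in electronic energy at B3LYP-D3/TZVP in the gas phase (above the product as the data set optimised it on its own).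

The verdicts come item by item. On the barrier: the blind forecast of 58.0 kcal/mol for the barrier in electronic energy at B3LYP-D3/TZVP in the gas phase (above the reactant as the data set optimised it on its own) was 19.1 kcal/mol too low. On the position of the saddle point: the blind forecast that the transition state would be central does not hold: the transition state is late. On the breaking bond to hydrogen: the blind forecast of 1.30 Å for N6-H6 at the transition state was 0.47 Å too short. On the forming bond to hydrogen: the forecast of 1.30 Å for N9-H6 was 0.24 Å too long.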